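Trace the following reaction from its reactant end to its product end, starting from the structures, and state how high its barrier is: `C[N:7]=[N+:8]=[N-:1].CC(=O)OC[C:9]1=[CH:5]CCC1>>CC(=O)OC[C@@:9]12CCC[C@@H:5]1[N:1]=[N:8][N:7]2C`.

Two new bonds have to be made, N7-C9 and N1-C5. No bond breaks as drawn, but C9-C5 drops to a single bond and N7-N8 drops to a single bond. A double bond is drawn between N8 and N1 on both sides of the arrow.

The azide `C[N:7]=[N+:8]=[N-:1]` is a chain of three nitrogens. N7 carries the methyl group, N8 in the middle carries the formal positive charge, and N1 at the end carries the formal negative charge. The alkene `CC(=O)OC[C:9]1=[CH:5]CCC1` is a five-membered carbon ring with its double bond between C9 and C5. C9 carries the methylene group that bears the acetate ester, and C5 carries one hydrogen. In the drawn product N7 is bonded to C9 and N1 to C5, so the three nitrogens and these two carbons make up a new five-membered ring, which shares C9-C5 with the old carbon ring. The methyl group stays on N7 and the ester side chain stays on C9.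

The step drawn here, read from left to right, is a 1,3-dipolar cycloaddition of an azide to an alkene.

Unless something else is named, an energy here is an electronic energy at B3LYP-D3(BJ)/def2-SVP in the gas phase and a barrier is counted from the complex of the two partners. Charges are IAO charges and bond orders are Wiberg bond orders in the IAO basis.

The pairs to watch along the path are N7 with C9 and N1 with C5: the point at 26% of the stretch of the path in which the bonds change has an electronic energy at B3LYP-D3(BJ)/def2-SVP in the gas phase of 17.3 kcal/mol above the complex of the two partners, with 2.33 Å for N7-C9 (bond order 0.16), 2.31 Å for N1-C5 (0.19).

Where does the transition state lie? The transition state lies at 41% of the stretch of the path in which the bonds change. Judged by how far the bond changes have come at the transition state, 33% on average (under 40% early, over 60% late), the transition state is early; the per cent of the stretch says where it lies on the way, which is another measure.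

The next thing to settle is the height of this saddle point. How high is the barrier? The calculation puts it as a 19.1 kcal/mol barrier at B3LYP-D3(BJ)/def2-SVP in the gas phase, in electronic energy, above the complex of the two partners. Beside it stands a 22.5 kcal/mol barrier at ωB97M-V/def2-TZVP//B3LYP-D3(BJ)/def2-SVP in the gas phase, in electronic energy, above the complex of the two partners.

The path runs in one stage.

The same two pairs of atoms, N7 with C9 and N1 with C5, are the ones to read once more: the point at 96% of the stretch of the path in which the bonds change has an electronic energy at B3LYP-D3(BJ)/def2-SVP in the gas phase of 13.0 kcal/mol below the complex of the two partners, with 1.65 Å for N7-C9 (bond order 0.85), 1.55 Å for N1-C5 (0.94).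

From the point at 96% of that stretch the energy has 10.5 kcal/mol yet to fall to the minimum at the product end of the path. In the calculation, the step has a reaction energy of -23.5 kcal/mol at B3LYP-D3(BJ)/def2-SVP in the gas phase, in electronic energy, between the minima at the two ends of the path.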